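The forecaster thought at once of a methyl group that would hop from a nitrogen to the carbon next door. What can be read off the structures before any number is asked for? The reactant `C=[C-:3][N:5](N=[NH2+])[CH3:6]` is drawn with a formal negative charge on C3 and a formal positive charge on the terminal nitrogen. N5 stands between them and carries the methyl carbon C6. The product `C=[C:3](/[N:5]=N/N)[CH3:6]` is drawn without formal charges, and there C6 stands on C3. Two bonds change. C6-C3 forms. C6-N5 breaks. C3, N5 and C6 are the reacting atoms, so the transition state holds a ring of three atoms.

How did the forecaster argue toward a barrier? The forecaster reasoned that a saturated methyl group would have to pass through a bridged position with both partial bonds stretched. It reasoned that the methyl carbon would have no orbital to steady it in that position, so the shift should cost energy even with a strong driving force. The forecaster thought that the positive charge spread toward N5 and the high energy of the carbanion should take something off that cost. From these two pulls it guessed its barrier.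

What did it say of the geometry? The forecaster expected both partial bonds of the bridge to be stretched to a like degree. It expected the bond to C3 to be somewhat the longer, because it held that a carbon-carbon bond is the longer one at rest. The forecaster thought that the strong driving force would push the transition state toward the reactant side, but it reasoned that the symmetry of a three-centre bridge would hold it at the midpoint. Its guess was a central transition state.

What has to be known to test this? The geometry comes before anything else. The calculation starts with C6-N5 measuring 1.47 Å at the reactant end of the path and ends with C6-C3 measuring 1.50 Å at the product end of the path. At the saddle point the calculation gives 2.16 Å for C6-C3 and 1.94 Å for C6-N5 at the transition state.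

How far has each bond gone at that point? A definition is needed before the answer: charges are IAO charges and bond orders are Wiberg bond orders in the IAO basis, at B3LYP-D3(BJ)/def2-SVP. By that measure the calculation finds that C6-C3 has made 35% of its change in bond order at the transition state, and that C6-N5 has made 57% of its change in bond order. For the pair, the two forming and breaking bonds have made 46% of their change in bond order on average. As for the course of the path, the path has a single stage.

Where does the charge sit on the carbon that receives the methyl group? The calculation gives a charge of -0.17 e on C3 at the reactant end of the path and then a charge of 0.07 e on C3 at the transition state.

How high is the climb? A convention is needed here: barriers are counted from the minimum at the reactant end of the path; unless something else is named they are given in electronic energy, in the gas phase, at M06-2X/def2-TZVP//B3LYP-D3(BJ)/def2-SVP. The calculation gives a 39.3 kcal/mol barrier in electronic energy above the minimum at the reactant end of the path at M06-2X/def2-TZVP//B3LYP-D3(BJ)/def2-SVP in the gas phase. Across the whole step it gives a reaction energy of -65.2 kcal/mol in electronic energy between the minima at the two ends of the path at M06-2X/def2-TZVP//B3LYP-D3(BJ)/def2-SVP in the gas phase.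

Now the guesses, one at a time. On the forming bond, the blind forecast of 2.05 Å for C6-C3 at the transition state came out 0.11 Å too short, which counts as a hit. On the breaking bond, the forecast of 1.95 Å for C6-N5 came out 0.01 Å too long, which counts as a hit. On the place of the saddle point along the path, the blind forecast that the transition state would be central holds: this is a central transition state. On the height of the climb, the blind forecast of 22.0 kcal/mol for the barrier in electronic energy above the minimum at the reactant end of the path at M06-2X/def2-TZVP//B3LYP-D3(BJ)/def2-SVP in the gas phase came out 17.3 kcal/mol too low.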